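How high is the barrier for this step, `C/[CH:7]=[CH:3]\[CH2:4][O:2]/[CH:1]=[CH:9]/c1ccc(O)cc1>>C[C@H:7]([CH:3]=[CH2:4])[C@@H:9](c1ccc(O)cc1)[CH:1]=[O:2]`, and how much does that number depend on the level of theory?

Start with the bonds that have to be made and broken: C9-C7 forms, and O2-C4 breaks. Read the labels along the chain of the reactant. C7 carries the methyl group and is double-bonded to C3. C3 is joined to C4, the methylene carbon on O2. O2 is joined to C1, and C1 is double-bonded to C9, which bears the hydroxyphenyl ring. The two ends of that chain, C7 and C9, are the atoms that join. In the same step, C1-O2 rises to a double bond, C4-C3 rises to a double bond, C9-C1 drops to a single bond and C3-C7 drops to a single bond. In the drawn product, C1 and O2 make an aldehyde group on C9. As drawn, from left to right, this step is a Claisen-type [3,3]-sigmatropic rearrangement of an allyl vinyl or allyl aryl ether, sulfide or amine.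

What does the calculation start from? The saddle point and the minima on both sides were optimised at B3LYP-D3(BJ)/def2-SVP. At the saddle point the reacting atoms form a ring of six atoms, in a chair shape. Every other level in this answer is a single point on those geometries.

So your question splits in two. How far does the barrier differ from one level to the next? And what is it at each level? Take the differences first. What follows is electronic energy at B3LYP-D3(BJ)/def2-SVP in the gas phase, with each barrier counted from the reactant at its lowest located minimum, wherever nothing else is named.

What happens when only the basis set changes? From B3LYP-D3(BJ)/def2-SVP to B3LYP-D3(BJ)/def2-TZVP//B3LYP-D3(BJ)/def2-SVP the barrier, counted from the reactant at its lowest located minimum, falls by 1.5 kcal/mol; both barriers are in electronic energy in the gas phase.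

What happens with that basis set and another functional? From B3LYP-D3(BJ)/def2-SVP to M06-2X/def2-TZVP//B3LYP-D3(BJ)/def2-SVP the barrier, counted from the reactant at its lowest located minimum, rises by 7.6 kcal/mol; both barriers are in electronic energy in the gas phase.

Go back to the basis set of the geometry's own level, take a third functional, and ask again. From B3LYP-D3(BJ)/def2-SVP to PBE0-D3(BJ)/def2-SVP//B3LYP-D3(BJ)/def2-SVP the barrier, counted from the reactant at its lowest located minimum, rises by 3.7 kcal/mol; both barriers are in electronic energy in the gas phase.

With those differences in hand, what are the barriers themselves? Level after level on the same structures (the saddle point and the minima on both sides, from B3LYP-D3(BJ)/def2-SVP), the barrier in electronic energy above the reactant at its lowest located minimum in the gas phase reads 24.3 kcal/mol at B3LYP-D3(BJ)/def2-SVP, 22.8 kcal/mol at B3LYP-D3(BJ)/def2-TZVP, 31.9 kcal/mol at M06-2X/def2-TZVP and 28.0 kcal/mol at PBE0-D3(BJ)/def2-SVP.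

There remains the other end of the path. Where does the product lie relative to the reactant at these same levels? The geometry's own level gives a reaction energy of -12.9 kcal/mol between the reactant and the product, each at its lowest located minimum, in electronic energy at B3LYP-D3(BJ)/def2-SVP in the gas phase. Next comes a reaction energy of -12.8 kcal/mol between the reactant and the product, each at its lowest located minimum, in electronic energy at B3LYP-D3(BJ)/def2-TZVP//B3LYP-D3(BJ)/def2-SVP in the gas phase. After that stands a reaction energy of -12.4 kcal/mol between the reactant and the product, each at its lowest located minimum, in electronic energy at M06-2X/def2-TZVP//B3LYP-D3(BJ)/def2-SVP in the gas phase. The list closes with a reaction energy of -13.6 kcal/mol between the reactant and the product, each at its lowest located minimum, in electronic energy at PBE0-D3(BJ)/def2-SVP//B3LYP-D3(BJ)/def2-SVP in the gas phase.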